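`[N-:3]=[N+:7]=[O:8].FC(F)C[C:1]#[CH:4]`

The bonds to be made are O8-C1 and N3-C4, and the drawn multiple bonds O8-N7, N7-N3 and C1-C4 are those to be reduced in order: `[N-:3]=[N+:7]=[O:8].FC(F)C[C:1]#[CH:4]>>FC(F)C[c:1]1[o:8][n:7][n:3][cH:4]1`. As drawn, from left to right, this step is a 1,3-dipolar cycloaddition of nitrous oxide to an alkyne. Nitrous oxide, `[N-:3]=[N+:7]=[O:8]`, is an open chain of three atoms, with the formal negative charge on the terminal atom N3, the formal positive charge on the middle atom N7, and O8 at the other end. The alkyne `[CH:4]#[C:1]CC(F)F` has its triple bond between C1 and C4; C1 bears a methylene group linked to a difluoromethyl group, and C4 bears a single hydrogen. At the saddle point the five reacting atoms C1, C4, N3, N7 and O8 form a ring. The product `FC(F)C[c:1]1[cH:4][n:3][n:7][o:8]1` holds a new ring of five atoms, with no formal charge on N3 or N7; C1 now bears O8 beside its side chain, and C4 bears N3 beside its hydrogen.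

One level throughout, B3LYP-D3(BJ)/def2-SVP, geometries and harmonic frequencies included; 298.15 K, ideal gases at 1 atm each; in this class two molecules meet at the saddle point; each barrier is taken from the separated molecules. Three terms lead from the electronic barrier to the free energy of activation: zero-point energy, thermal enthalpy, and minus the temperature times the entropy, each as a change. On this step a correction of +10.8 kcal/mol links the electronic barrier, 23.0 kcal/mol, to the barrier in free energy, 33.8 kcal/mol. Taken alone the entropy term amounts to +10.8 kcal/mol; joining two freely moving molecules into one unit at the saddle point trades translation and rotation for vibration. A median correction of +11.0 kcal/mol comes from 119 counted steps of the class; the range +10.5 kcal/mol to +12.3 kcal/mol covers four of five; the step told here lies inside that range. To estimate a further step of this class, add 11.0 kcal/mol to its electronic barrier and expect to be within 1.3 kcal/mol, as for at least four in five counted steps. 23.0 kcal/mol plus 11.0 kcal/mol makes 34.0 kcal/mol; computed: 33.8 kcal/mol; the gap, 0.2 kcal/mol, lies inside the margin.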